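I begin with the ring of atoms in which the bonds change. The step as drawn is `C/[CH:7]=[C:3](/C)[O:1][B:8](C)C.FC(F)[CH:2]=[O:4]>>C[C@H:7]([C:3](C)=[O:1])[C@@H:2](C(F)F)[O:4][B:8](C)C`. At the saddle point the reacting atoms form a ring of six: O1, C3, C7, C2, O4 and B8. That ring is a boat. As drawn, from left to right, this step is an aldol addition of a boron enolate to an aldehyde over a ring of six in which boron passes from the enolate's oxygen to the aldehyde's.

Now I read the two sides against each other. C7-C2 forms, and it joins the enolate carbon to the aldehyde carbon. B8-O4 forms as well. O1-B8 breaks. So two bonds form and one breaks. C3-O1 rises to a double bond. C7-C3 drops to a single bond, and O4-C2 drops to a single bond.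

The structures give me no energy, so I ask. How high is the saddle point above the two separate molecules? What is the energy of the whole step? How far do these numbers differ from level to level? I keep the saddle point and the minima on both sides as optimised at B3LYP-D3(BJ)/def2-SVP. Every other level is a single point on those geometries.

Unless something else is named, barriers are counted from the separated molecules and given in electronic energy, in the gas phase, at B3LYP-D3(BJ)/def2-SVP. The calculation finds a barrier that comes to 3.9 kcal/mol above the separated molecules, in electronic energy at B3LYP-D3(BJ)/def2-SVP in the gas phase. For the whole step I write down a reaction energy that comes to -37.0 kcal/mol between the separate, relaxed molecules of the two sides, in electronic energy at B3LYP-D3(BJ)/def2-SVP in the gas phase.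

Now the other levels, one basis set at a time. The first single points give a barrier that comes to 14.1 kcal/mol above the separated molecules, in electronic energy at B3LYP/6-31G(d)//B3LYP-D3(BJ)/def2-SVP in the gas phase. Over the whole step I note a reaction energy that comes to -31.0 kcal/mol between the separate, relaxed molecules of the two sides, in electronic energy at B3LYP/6-31G(d)//B3LYP-D3(BJ)/def2-SVP in the gas phase. How far is that barrier from my starting value? In electronic energy in the gas phase, the change from B3LYP-D3(BJ)/def2-SVP to B3LYP/6-31G(d)//B3LYP-D3(BJ)/def2-SVP raises the barrier, counted from the separated molecules, by 10.2 kcal/mol.

I keep this basis set and change the functional. Here the saddle point stands at a barrier that comes to 4.6 kcal/mol above the separated molecules, in electronic energy at M06-2X/6-31G(d)//B3LYP-D3(BJ)/def2-SVP in the gas phase. The two sides of the step are separated by a reaction energy that comes to -40.0 kcal/mol between the separate, relaxed molecules of the two sides, in electronic energy at M06-2X/6-31G(d)//B3LYP-D3(BJ)/def2-SVP in the gas phase. I set this barrier beside my starting value too. In electronic energy in the gas phase, the change from B3LYP-D3(BJ)/def2-SVP to M06-2X/6-31G(d)//B3LYP-D3(BJ)/def2-SVP moves the barrier, counted from the separated molecules, by 0.7 kcal/mol: the two values count as about the same.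

One level remains, and it uses the basis set of the geometries. For the saddle point I now have a barrier that comes to 7.1 kcal/mol above the separated molecules, in electronic energy at ωB97X-D/def2-SVP//B3LYP-D3(BJ)/def2-SVP in the gas phase. The whole step comes with a reaction energy that comes to -39.7 kcal/mol between the separate, relaxed molecules of the two sides, in electronic energy at ωB97X-D/def2-SVP//B3LYP-D3(BJ)/def2-SVP in the gas phase. One last question: what separates this barrier from my starting value? In electronic energy in the gas phase, the change from B3LYP-D3(BJ)/def2-SVP to ωB97X-D/def2-SVP//B3LYP-D3(BJ)/def2-SVP raises the barrier, counted from the separated molecules, by 3.2 kcal/mol.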